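Let us begin with what the forecaster could see: the structures, the bonds that change, the level and the medium, and not one number from the calculation. We draw the same thing on the board: `OC[c:8]1[n:11][n:3][cH:4][n:2][n:5]1.CO[C:1]#[CH:6]>>CO[C:1]1=[CH:6][C@H:4]2[N:3]=[N:11][C@:8]1(CO)[N:5]=[N:2]2`. As drawn, from left to right, this step is a Diels-Alder reaction of an azine with an alkyne. Partner A is `OC[c:8]1[n:11][n:3][cH:4][n:2][n:5]1`, which bears N2, N3, C4, N5, C8 and N11, and partner B is `[CH:6]#[C:1]OC`, which bears C1 and C6. Two bonds form, C8-C1 and C4-C6. The six-membered ring carries a hydrogen on C4 and the hydroxymethyl group on C8. The methoxy group stands on C1, and C6 is the terminal carbon of the triple bond. In the drawn product, C1 and C6 bridge C8 and C4.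

The forecaster reasoned that the methoxy group would push electron density onto C6. It reasoned that C4, bearing only a hydrogen, would be the more electrophilic ring carbon, so C6 should bond to C4 first. The forecaster expected C4-C6 to be the leading bond, and it expected C8-C1 to stay clearly longer at the transition state. The forecaster thought that a ring without further withdrawing groups would be only moderately activated, and it expected the methoxy donor to compensate in part. The barrier should then lie between those of strongly activated and unactivated pairs. The forecaster expected the ring to be only slightly distorted at the transition state, and it judged that transition state to be early.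

Now we turn to the saddle point, which has a single imaginary frequency of 460i cm-1. The path has a single stage. The optimised structure has C4-C6 measuring 1.98 Å at the transition state. The forecast of 2.12 Å for C4-C6 is 0.14 Å longer than the calculated value and counts as a hit. Across the pair, the calculation has C8-C1 measuring 2.56 Å. The forecast of 2.70 Å for C8-C1 is 0.14 Å longer than the calculated value and counts as a hit. For comparison, we write down C8-C1 measuring 1.51 Å at the product end of the path and C4-C6 measuring 1.49 Å.

How far have these bonds come? The bond orders are of Wiberg's kind, in the IAO basis and the charges are IAO charges, at B3LYP-D3(BJ)/def2-SVP. C8-C1 stands at 16% of its change in bond order at the transition state, and C4-C6 stands at 42% of its change in bond order. The two forming bonds have made 29% of their change in bond order on average. The blind forecast that the transition state would be early holds: this is an early transition state. Along the path C8-C1 lags behind C4-C6, and we note a synchronicity of 0.55 at the transition state. The drawn product has double bonds at N5-N2 and N11-N3, and C1-C6 has dropped from a triple to a double bond. At the saddle point we find N5-N2 with a bond order of 1.58 at the transition state and N11-N3 with a bond order of 1.53.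

What about charge between the partners? Partner B has given up 0.19 e of charge at the transition state, and partner A has taken up 0.19 e of charge at the transition state.

Now the energies. The setting, unless another is named: electronic energy, ωB97M-V/def2-TZVP//B3LYP-D3(BJ)/def2-SVP, the gas phase, with a barrier measured from the complex of the two partners. Across the whole step we have a reaction energy that comes to -39.5 kcal/mol in electronic energy between the minima at the two ends of the path at ωB97M-V/def2-TZVP//B3LYP-D3(BJ)/def2-SVP in the gas phase. On the frontier orbitals, the gap from the HOMO of partner A to the LUMO of partner B at B3LYP-D3(BJ)/def2-SVP, 8.3 eV, is larger than the gap from the HOMO of partner B to the LUMO of partner A at B3LYP-D3(BJ)/def2-SVP, 3.2 eV. Both partners pay to reach the saddle point: the electronic distortion energy of partner A at B3LYP-D3(BJ)/def2-SVP in the gas phase, 19.3 kcal/mol, is larger than that of partner B, 10.7 kcal/mol. Against that cost stands an electronic interaction energy of -22.7 kcal/mol between the two distorted partners at the transition state at B3LYP-D3(BJ)/def2-SVP in the gas phase.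

How high is the climb? One set of structures, the saddle point and the minima on both sides as optimised at B3LYP-D3(BJ)/def2-SVP, gives a barrier in electronic energy above the complex of the two partners in the gas phase of 16.7 kcal/mol at B3LYP-D3(BJ)/def2-SVP, 18.1 kcal/mol at M06-2X/6-31G(d), 21.2 kcal/mol at ωB97X-D/6-311+G(d,p), 22.1 kcal/mol at ωB97X-D/def2-TZVP and 21.5 kcal/mol at ωB97M-V/def2-TZVP. The blind forecast of 17.0 kcal/mol for the barrier in electronic energy above the complex of the two partners at ωB97M-V/def2-TZVP//B3LYP-D3(BJ)/def2-SVP in the gas phase lies 4.5 kcal/mol under the calculated value.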